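`Fc1c(F)c(F)c(C[C:6]#[CH:7])c(F)c1F.Cl[B:8](Cl)[Cl:1]`

Let us begin at the board with what sits on the reacting atoms. C6 is the inner carbon of the triple bond, and it carries a methylene group that leads on to a benzene ring with five fluorines. C7 is the terminal carbon of that triple bond, and it carries one hydrogen. In the other partner, B8 holds three chlorines, and we label one of them Cl1. We write the whole step out: `Fc1c(F)c(F)c(C[C:6]#[CH:7])c(F)c1F.Cl[B:8](Cl)[Cl:1]>>Fc1c(F)c(F)c(C/[C:6](=[CH:7]/[B:8](Cl)Cl)[Cl:1])c(F)c1F`. The step drawn here, read from left to right, is a haloboration of an alkyne, boron and the halogen adding to one side over four centres.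

Reading across the arrow, C7-B8 forms, C6-Cl1 forms and B8-Cl1 breaks. On the right, B8 keeps two chlorines and the third stands on C6. The triple bond of the left side is drawn as a double bond on the right.

We have the saddle point and the minima on both sides as optimised at B3LYP-D3(BJ)/def2-SVP. Every other level we write up here is a single point on those structures. How high is the barrier at each level? How far does each number differ from the one at the level of the geometry? And what reaction energy goes with each?

The setting, unless another is named: electronic energy, B3LYP-D3(BJ)/def2-SVP, the gas phase, with a barrier measured from the separated molecules. In the calculation, the optimised saddle point gives a 9.1 kcal/mol barrier in electronic energy above the separated molecules at B3LYP-D3(BJ)/def2-SVP in the gas phase. The first single point keeps the basis set and gives a 17.4 kcal/mol barrier in electronic energy above the separated molecules at B3LYP/def2-SVP//B3LYP-D3(BJ)/def2-SVP in the gas phase. The second changes the basis set and gives a 13.1 kcal/mol barrier in electronic energy above the separated molecules at B3LYP-D3(BJ)/def2-TZVP//B3LYP-D3(BJ)/def2-SVP in the gas phase. Then a different functional enters the board, with two basis sets. With the first of these, the saddle point has a 12.2 kcal/mol barrier in electronic energy above the separated molecules at M06-2X/6-31G(d)//B3LYP-D3(BJ)/def2-SVP in the gas phase. With the second, it has a 14.8 kcal/mol barrier in electronic energy above the separated molecules at M06-2X/6-311+G(d,p)//B3LYP-D3(BJ)/def2-SVP in the gas phase.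

Now the two ends of the path, taken in the same order of levels. The optimised minima give a -24.9 kcal/mol reaction energy in electronic energy between the separate, relaxed molecules of the two sides at B3LYP-D3(BJ)/def2-SVP in the gas phase. The single point that keeps the basis set gives a -17.8 kcal/mol reaction energy in electronic energy between the separate, relaxed molecules of the two sides at B3LYP/def2-SVP//B3LYP-D3(BJ)/def2-SVP in the gas phase, and the one that changes it gives a -21.5 kcal/mol reaction energy in electronic energy between the separate, relaxed molecules of the two sides at B3LYP-D3(BJ)/def2-TZVP//B3LYP-D3(BJ)/def2-SVP in the gas phase. The different functional gives a -23.7 kcal/mol reaction energy in electronic energy between the separate, relaxed molecules of the two sides at M06-2X/6-31G(d)//B3LYP-D3(BJ)/def2-SVP in the gas phase with its first basis set. With its second, the step has a -20.1 kcal/mol reaction energy in electronic energy between the separate, relaxed molecules of the two sides at M06-2X/6-311+G(d,p)//B3LYP-D3(BJ)/def2-SVP in the gas phase.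

Back at the saddle point, we set each barrier beside the one at the level of the geometry, again in the same order. From B3LYP-D3(BJ)/def2-SVP to B3LYP/def2-SVP//B3LYP-D3(BJ)/def2-SVP the barrier, counted from the separated molecules, rises by 8.3 kcal/mol; both barriers are in electronic energy in the gas phase. With the basis set changed, from B3LYP-D3(BJ)/def2-SVP to B3LYP-D3(BJ)/def2-TZVP//B3LYP-D3(BJ)/def2-SVP the barrier, counted from the separated molecules, rises by 4.0 kcal/mol; both barriers are in electronic energy in the gas phase. For the different functional and its first basis set, from B3LYP-D3(BJ)/def2-SVP to M06-2X/6-31G(d)//B3LYP-D3(BJ)/def2-SVP the barrier, counted from the separated molecules, rises by 3.1 kcal/mol; both barriers are in electronic energy in the gas phase. And for its second basis set, from B3LYP-D3(BJ)/def2-SVP to M06-2X/6-311+G(d,p)//B3LYP-D3(BJ)/def2-SVP the barrier, counted from the separated molecules, rises by 5.7 kcal/mol; both barriers are in electronic energy in the gas phase.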